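The 4-pyridyl member, `C[C:1]1=[CH:2][C@@H:9](c2ccncc2)[O:8]1>>C[C:1](/[CH:2]=[CH:9]/c1ccncc1)=[O:8]`, and the fluoro member, `C[C:1]1=[CH:2][C@H:9](F)[O:8]1>>C[C:1](/[CH:2]=[CH:9]/F)=[O:8]`.

The pair shown is made of two reactions of a single class: from left to right as drawn, a four-electron ring opening of a 2H-oxete each time.

Same in both: the left-hand side is a single four-membered ring with one oxygen in it and a methyl group on one of the two doubly bonded ring carbons, and the right-hand side is an open chain, a methyl ketone with a carbon-carbon double bond on its carbonyl carbon. Reading the labels, the ring runs C1, C2, C9, O8 and back to C1. On the right-hand side the chain runs C1, C2, C9, and O8 is the carbonyl oxygen on C1. O8-C9 breaks, so the ring is gone. O8-C1 rises to a double bond, C2-C9 rises to a double bond, and C1-C2 drops to a single bond. The one group changed is the one on C9: a 4-pyridyl ring in the 4-pyridyl member, joined through the ring carbon opposite its nitrogen, and a fluorine atom in the fluoro member. C9 is itself an atom whose bonds change, and the group sits directly on it on both sides: on the left on the ring carbon bonded to O8, on the right on the chain-end carbon of the C2-C9 double bond.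

Reaction energies are ranked with their signs, the more negative being the lower, and not ranked at 1.0 kcal/mol or less apart; the same structures, optimised at B3LYP-D3(BJ)/def2-SVP, are used for both kinds of energy, and the harmonic frequencies come from that level; one definition serves both members: right-hand side less left-hand side, taken between the reactant and the product, each at its lowest located minimum; only the kind of energy changes; level and medium stay B3LYP-D3(BJ)/def2-SVP and the gas phase; free energy is meant at 298.15 K, with each molecule as an ideal gas at 1 atm. In electronic energy the 4-pyridyl member shows a reaction energy of -30.8 kcal/mol, the fluoro member one of -24.8 kcal/mol, so that the 4-pyridyl member lies 6.0 kcal/mol lower. The reaction energies in free energy are -31.8 kcal/mol (the 4-pyridyl member) and -26.2 kcal/mol (the fluoro member); the 4-pyridyl member's reaction energy is the lower of the two, by 5.6 kcal/mol. Run the fluoro member's reaction forwards and the 4-pyridyl member's backwards, on paper: the energy of that exchange is the fluoro member's reaction energy less the 4-pyridyl member's. Between electronic energy and free energy the shifts in reaction energy are -1.0 kcal/mol for the 4-pyridyl member, -1.4 kcal/mol for the fluoro member; the difference between the two changes by 0.4 kcal/mol, from +6.0 kcal/mol to +5.6 kcal/mol. For this class the count runs over 368 pairs, which draw on 264 reactions: the median shift of a reaction energy is 1.4 kcal/mol in size, the median change of a difference 0.4 kcal/mol; eight in ten differences change by 0.7 kcal/mol or less; a lower member can be named in electronic energy in 303 pairs: in free energy the same member is lower in 290, the other in none, and the call is too close in 13; this pair is part of that count. Given a further pair from this class, the difference in free energy can be put equal to the one in electronic energy, a rule that is off by 0.7 kcal/mol or less eight times out of ten; in 290 of the 303 ranked pairs the lower member stays the same; the 0.4 kcal/mol of a difference compares with 1.4 kcal/mol for a reaction energy on its own: at least double; whether the harmonic treatment is right in itself, these counts do not say. This pair's own difference changes by 0.4 kcal/mol between the two settings, within the rule's 0.7 kcal/mol; the ranking is the same both times: the 4-pyridyl member lies lower in electronic energy and in free energy.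

How often such an estimate holds was counted on some computed cases of the class; for further cases it may hold less often.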